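`CC(=O)/[CH:8]=[N+:2](\C)[CH2-:7].CO/[CH:5]=[CH:1]/C`

On the reacting atoms, as drawn: an acetyl group on C8, a methyl group on N2, a methoxy group on C5, a methyl group on C1, and only hydrogens on C7: `CC(=O)/[CH:8]=[N+:2](\C)[CH2-:7].CO/[CH:5]=[CH:1]/C>>CO[C@H:5]1[C@H:8](C(C)=O)[N:2](C)[CH2:7][C@@H:1]1C`.

The step drawn here, read from left to right, is a 1,3-dipolar cycloaddition of an azomethine ylide to an alkene.

The ylide is `[CH2-:7]/[N+:2](C)=[CH:8]/C(C)=O`. C8 carries one hydrogen and the acetyl group and is doubly bonded to N2, which bears the formal positive charge; C7 is a methylene end with the formal negative charge, singly bonded to N2. The alkene is `C/[CH:1]=[CH:5]/OC`, with one hydrogen on each of C5 and C1, and the methoxy oxygen and the methyl carbon trans across the double bond as drawn.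

Two bonds form: C8-C5 joins the acetyl-bearing carbon of the ylide to the methoxy-bearing carbon of the alkene, and C7-C1 joins the methylene end to the methyl-bearing carbon. C5-C1 and C8-N2 each drop to a single bond. The product `CO[C@@H:5]1[C@@H:1](C)[CH2:7][N:2](C)[C@H:8]1C(C)=O` is a neutral five-membered ring of C5, C8, N2, C7 and C1. C5, C8 and C1 are stereocentres in it, each drawn with a defined configuration.

A solvent model enters by single points alone, on the geometries optimised in the gas phase; as its zero a barrier has the separated molecules; one level serves throughout, B3LYP-D3(BJ)/def2-SVP, and the energies are electronic. This step's barrier is 4.0 kcal/mol in the gas phase and 5.0 kcal/mol in a conductor-like polarizable continuum model of toluene: the change of medium shifts the barrier by +1.0 kcal/mol. With 168 steps of this class counted, the median of the shifts is +1.3 kcal/mol, and +0.9 kcal/mol to +1.9 kcal/mol is the span of eight in ten; this step is one of the counted; it lies within that span. Should a further step of the class come up, to get the barrier in the conductor-like model of toluene, add 1.3 kcal/mol to the one in the gas phase; the margin on that is 0.6 kcal/mol (so far does the span reach from its median); that margin is on the change of medium alone. For the step at hand, 4.0 kcal/mol plus 1.3 kcal/mol gives 5.3 kcal/mol; computed in the conductor-like model of toluene, the barrier is 5.0 kcal/mol, so that 0.3 kcal/mol lies between the two, inside the margin; without the 1.3 kcal/mol of the rule the gap is 1.0 kcal/mol. The transition state computed for this step is the endo one. Endo and exo go by the alkene's methyl group here, and not by its ether group.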